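Look at the groups first in `CC[C:6]#[N+:4][O-:7].C[C:3]#[C:1]Br>>CC[c:6]1[n:4][o:7][c:3](C)[c:1]1Br`. On the left, C6 carries an ethyl group and is bonded to N4, which bears the positive charge and holds O7, which bears the negative charge. In the alkyne, C3 carries a methyl group and C1 carries a bromine. The product has the ethyl group on C6, the bromine on C1 and the methyl group on C3, all on a ring of five atoms. Two bonds form: C6-C1 and O7-C3.

As drawn, from left to right, this step is a 1,3-dipolar cycloaddition of a nitrile oxide to an alkyne.

The saddle point and the minima on both sides were optimised at B3LYP-D3(BJ)/def2-SVP, and every other level in this account is a single point on those geometries. At the saddle point the reacting atoms form a ring of five atoms. As someone planning to make this ring, I have two questions. How high is the barrier, and how far does that number differ from level to level?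

The level is B3LYP-D3(BJ)/def2-SVP in the gas phase, the energies are given in electronic energy and a barrier is counted from the separated molecules, unless something else is named.

Start with the shifts. For the first single point, which keeps the basis set of the optimisation, in electronic energy in the gas phase, the change from B3LYP-D3(BJ)/def2-SVP to B3LYP/def2-SVP//B3LYP-D3(BJ)/def2-SVP raises the barrier, counted from the separated molecules, by 6.9 kcal/mol. Next the basis set alone changes, and in electronic energy in the gas phase, the change from B3LYP-D3(BJ)/def2-SVP to B3LYP-D3(BJ)/def2-TZVP//B3LYP-D3(BJ)/def2-SVP raises the barrier, counted from the separated molecules, by 2.5 kcal/mol. A change of functional on the original basis set comes then, and in electronic energy in the gas phase, the change from B3LYP-D3(BJ)/def2-SVP to PBE0-D3(BJ)/def2-SVP//B3LYP-D3(BJ)/def2-SVP moves the barrier, counted from the separated molecules, by 0.7 kcal/mol: the two values count as about the same. With that functional on the new basis set, in electronic energy in the gas phase, the change from B3LYP-D3(BJ)/def2-SVP to PBE0-D3(BJ)/def2-TZVP//B3LYP-D3(BJ)/def2-SVP raises the barrier, counted from the separated molecules, by 2.8 kcal/mol. The series closes with one more functional, and in electronic energy in the gas phase, the change from B3LYP-D3(BJ)/def2-SVP to ωB97X-D/def2-TZVP//B3LYP-D3(BJ)/def2-SVP raises the barrier, counted from the separated molecules, by 7.1 kcal/mol.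

As for the height of the climb to the saddle point itself, with the saddle point and the minima on both sides kept as optimised at B3LYP-D3(BJ)/def2-SVP, the barrier in electronic energy above the separated molecules in the gas phase comes to 10.5 kcal/mol at B3LYP-D3(BJ)/def2-SVP, 17.4 kcal/mol at B3LYP/def2-SVP, 13.0 kcal/mol at B3LYP-D3(BJ)/def2-TZVP, 11.2 kcal/mol at PBE0-D3(BJ)/def2-SVP, 13.3 kcal/mol at PBE0-D3(BJ)/def2-TZVP and 17.6 kcal/mol at ωB97X-D/def2-TZVP.

What does each level give for the whole step, from the separate molecules to the finished ring? The calculation begins with a reaction energy of -85.2 kcal/mol at B3LYP-D3(BJ)/def2-SVP in the gas phase, in electronic energy, between the separate, relaxed molecules of the two sides. Next in the series stands a reaction energy of -77.8 kcal/mol at B3LYP/def2-SVP//B3LYP-D3(BJ)/def2-SVP in the gas phase, in electronic energy, between the separate, relaxed molecules of the two sides, and behind it a reaction energy of -80.0 kcal/mol at B3LYP-D3(BJ)/def2-TZVP//B3LYP-D3(BJ)/def2-SVP in the gas phase, in electronic energy, between the separate, relaxed molecules of the two sides. The following pair is a reaction energy of -92.0 kcal/mol at PBE0-D3(BJ)/def2-SVP//B3LYP-D3(BJ)/def2-SVP in the gas phase, in electronic energy, between the separate, relaxed molecules of the two sides and a reaction energy of -88.5 kcal/mol at PBE0-D3(BJ)/def2-TZVP//B3LYP-D3(BJ)/def2-SVP in the gas phase, in electronic energy, between the separate, relaxed molecules of the two sides. The series closes with a reaction energy of -85.0 kcal/mol at ωB97X-D/def2-TZVP//B3LYP-D3(BJ)/def2-SVP in the gas phase, in electronic energy, between the separate, relaxed molecules of the two sides.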